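`C1C[C:8](=[CH2:6])[C:1](=[CH2:4])C1.C[C:7](c1ncco1)=[S:3]`

The bonds to make are C6-C7, from a methylene end to a thiocarbonyl carbon, and C4-S3, from the other methylene end to sulfur, in this drawing: `C1C[C:8](=[CH2:6])[C:1](=[CH2:4])C1.C[C:7](c1ncco1)=[S:3]>>C[C@:7]1(c2ncco2)[CH2:6][C:8]2=[C:1](CCC2)[CH2:4][S:3]1`.

The step drawn here, read from left to right, is a hetero-Diels-Alder reaction of a diene with a thiocarbonyl compound.

Two molecules stand on the left. The diene is a five-membered carbocycle with two exocyclic methylene groups on neighbouring ring carbons: C8 carries the C6 methylene through a double bond, C1 carries the C4 methylene through a double bond, and C8-C1 is the single bond between those two ring carbons. The other three ring atoms are methylene carbons. C6 and C4 each carry two hydrogens and no substituent.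

The partner has its reacting carbon, C7, double-bonded to S3. C7 also carries a methyl group and an oxazole ring, attached through the ring carbon between the oxazole's nitrogen and oxygen. S3 has no other neighbour.

One molecule stands on the right, a fused bicycle. Its new six-membered ring runs S3, C7, C6, C8, C1, C4 and shares an edge with the old five-membered ring, with C8 and C1 as the fusion atoms.

No bond breaks outright. C7-S3 drops to a single bond, C6-C8 drops to a single bond, C1-C4 drops to a single bond, and C8-C1 rises to a double bond.

C7 ends up with four different neighbours: S3, C6, the methyl group and the oxazole ring. It is drawn with one configuration. S3 is a ring sulfur between C7 and C4.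

Electronic energies in the gas phase are used throughout; both levels are run on one set of geometries, from B3LYP-D3(BJ)/def2-SVP; each reaction energy is taken between the separate, relaxed molecules of the two sides.

This step's reaction energy is -40.2 kcal/mol at B3LYP-D3(BJ)/def2-SVP and -34.9 kcal/mol at B3LYP-D3(BJ)/def2-TZVP; that is a shift of +5.3 kcal/mol.

Over 160 counted steps of this class, the median shift is +5.4 kcal/mol, with eight of ten between +4.4 kcal/mol and +6.3 kcal/mol; among those counted, this step lies inside that span.

On a further step of the class, the class's rule gives that step's reaction energy at B3LYP-D3(BJ)/def2-TZVP as the one at B3LYP-D3(BJ)/def2-SVP plus 5.4 kcal/mol; 1.0 kcal/mol is the margin, as far as that span reaches from the median; the margin tells how well the one level can stand in for the other in this class, not how accurate either is.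

On this step: -40.2 kcal/mol plus 5.4 kcal/mol gives -34.8 kcal/mol, against -34.9 kcal/mol at B3LYP-D3(BJ)/def2-TZVP, 0.1 kcal/mol away, inside the margin; if the 5.4 kcal/mol is left out, the gap comes to 5.3 kcal/mol. On the same geometries the more reliable ωB97M-V/def2-TZVP gives this step a reaction energy of -44.5 kcal/mol.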